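How far apart do the two barriers of this step stand, and what margin do I keep for a further step of its kind?

Let us start with the groups on the reacting atoms, as drawn in `CC(=O)[N-:5]/[N+:6](C)=[N:7]/C.C[C:2](CC#N)=[CH2:1]>>CC(=O)[N:5]1[N:6](C)[N:7](C)[CH2:1][C@:2]1(C)CC#N`. The step drawn here, read from left to right, is a 1,3-dipolar cycloaddition of an azimine to an alkene. The azimine is `C/[N:7]=[N+:6](\C)[N-:5]C(C)=O`, a chain of three nitrogens. N5, at one end, bears an acetyl group and a formal negative charge. N6, the middle atom, bears a methyl group and a formal positive charge. N7, at the other end, bears a methyl group and is drawn with a double bond to N6. The alkene is `[CH2:1]=[C:2](C)CC#N`, with C1-C2 as its double bond. C1 is the methylene end, with two hydrogens. C2 bears a methyl group and a cyanomethyl group. The cyano group stands on the methylene carbon next to C2. Two bonds form: N7-C1 joins N7 to the methylene end, and N5-C2 joins the acetyl-bearing nitrogen to the substituted carbon. In the same step N7-N6 drops to a single bond, and C1-C2 drops to a single bond. The product `CC(=O)[N:5]1[N:6](C)[N:7](C)[CH2:1][C@:2]1(C)CC#N` is a five-membered ring with no formal charge, and C2 is now a quaternary stereocentre.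

The two barriers are taken from the separated molecules; one level serves throughout, B3LYP-D3(BJ)/def2-SVP, for geometries and harmonic frequencies too; free energies are for ideal gases at 1 atm each, 298.15 K; in this class two molecules meet at the saddle point. A Gibbs free energy of activation adds to the electronic barrier the changes in zero-point energy, thermal enthalpy and, times minus the temperature, entropy. +16.3 kcal/mol: that is the correction of this step, whose barrier is 4.0 kcal/mol in electronic energy and 20.3 kcal/mol in free energy. By itself the entropy term is +15.7 kcal/mol: two molecules that moved freely are one unit at the saddle point, and that motion is now vibration. Over 198 counted steps of the class: a median correction of +15.4 kcal/mol, +14.1 kcal/mol to +16.4 kcal/mol for four in five; this step's correction lies inside that range. With 15.4 kcal/mol added, the electronic barrier met the barrier in free energy within 1.3 kcal/mol in at least four of five counted steps; the same serves for a further step of the class. Here: 4.0 kcal/mol plus 15.4 kcal/mol makes 19.4 kcal/mol, against 20.3 kcal/mol computed: 0.9 kcal/mol apart, inside the margin.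

How often such an estimate holds was counted on some computed cases of the class; for further cases it may hold less often.

With the geometries unchanged, a better level, ωB97M-V/def2-TZVP, gives this step an electronic barrier of 11.4 kcal/mol.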